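A: The forecaster saw the drawn structures, `C=C=C(C)C(C)(N)OO` going to `C=C(OO)/C(C)=C(\C)N`, and was told which bonds change. It saw no energy, no length and no bond order from the calculation.

B: What do the drawings themselves say?

A: The labelled reaction is `C=[C:4]=[C:6](C)[C:5](C)(N)[O:2]O>>C=[C:4]([O:2]O)/[C:6](C)=[C:5](\C)N`. O2 carries the rest of the hydroperoxy group. C5-O2 breaks and C4-O2 forms. C5 bears an amino group and a methyl group, and C4 is the middle carbon of the allene. The reacting atoms C5, C6, C4 and O2 make a ring of four atoms at the transition state.

B: How did the forecaster get from there to a geometry?

A: The forecaster pictured the oxygen drifting away with its electrons while positive charge would build on the carbon frame. It reasoned that the amino group on the carbon being left should stabilise that charge. The forecaster concluded that the breaking bond should therefore be stretched a good way at the saddle point. It expected the forming bond to be the slightly longer of the two, since it thought a ring of four could not keep both distances short at once.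

B: And where on the path?

A: The forecaster argued that the breaking would be advanced while the new bond would still be long, so it expected a central transition state.

B: The barrier?

A: The forecaster reasoned that the help from the amino group and an exothermic step should keep a four-centre shift affordable, and its figure for the barrier should be read on those grounds.

B: Then the geometry, as the calculation has it.

A: The calculation gives lengths of 2.04 Å for C4-O2 and 2.11 Å for C5-O2 at the transition state. The calculation thus does not bear out the guess that the forming bond would be the longer of the two. For comparison, it gives C5-O2 at 1.45 Å at the reactant end of the path and C4-O2 at 1.39 Å at the product end of the path.

B: How far have the two bonds changed?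

A: A convention comes in here: by bond order is meant the Wiberg bond order in the IAO basis, by charge the IAO charge, at B3LYP-D3(BJ)/def2-SVP. The calculation gives a C4-O2 bond order of 0.33 at the transition state and a C5-O2 bond order of 0.30. In terms of progress, C5-O2 has made 67% of its change in bond order, and C4-O2 has made 33% of its change in bond order. On average, the two forming and breaking bonds have made 50% of their change in bond order on average.

B: Does the oxygen take up charge?

A: The calculation puts a charge of -0.25 e on O2 at the reactant end of the path and a charge of -0.40 e on O2 at the transition state.

B: Now the energies. What is the convention?

A: For all of them, the level is ωB97M-V/def2-TZVP//B3LYP-D3(BJ)/def2-SVP in the gas phase and the energies are given in electronic energy, unless something else is named; a barrier is counted from the minimum at the reactant end of the path. The calculation gives a barrier of 41.9 kcal/mol in electronic energy above the minimum at the reactant end of the path at ωB97M-V/def2-TZVP//B3LYP-D3(BJ)/def2-SVP in the gas phase. For the whole step it gives a reaction energy of -12.9 kcal/mol in electronic energy between the minima at the two ends of the path at ωB97M-V/def2-TZVP//B3LYP-D3(BJ)/def2-SVP in the gas phase.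

B: Take the items one at a time. The forming bond?

A: On C4-O2: the blind forecast of 2.15 Å for C4-O2 at the transition state came out 0.11 Å too long, which counts as a hit.

B: The breaking bond?

A: On C5-O2: the forecast of 2.05 Å for C5-O2 came out 0.06 Å too short, which counts as a hit.

B: The position on the path?

A: On that item, the blind forecast that the transition state would be central holds: this is a central transition state.

B: And the height of the barrier?

A: On the barrier: the blind forecast of 27.0 kcal/mol for the barrier in electronic energy above the minimum at the reactant end of the path at ωB97M-V/def2-TZVP//B3LYP-D3(BJ)/def2-SVP in the gas phase came out 14.9 kcal/mol too low.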